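Which bonds have to be made and broken in this step, `C[S@:3](=[O:9])[C@@:5]1(C2CC2)CCCC[CH2:6]1>>C[S:3][OH:9].C1CC[CH:6]=[C:5](C2CC2)C1`? H6-O9 forms, H6-C6 breaks and C5-S3 breaks, and C6-C5 rises to a double bond while S3-O9 drops to a single bond.

Read the left side with me. You have a six-membered carbon ring. C5 carries the sulfur S3 and a three-membered ring, and its neighbour C6 carries H6. S3 bears a methyl group and the oxygen O9. What happens to H6? It moves to O9, on that same sulfur, and S3 leaves the ring with O9. On the right you find two molecules: the six-membered ring with a double bond between C5 and C6, and a small molecule in which S3 holds the methyl group and O9, and O9 holds the former H6. The step drawn here, read from left to right, is a sulfoxide syn elimination.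

The saddle point and the minima on both sides were optimised at B3LYP-D3(BJ)/def2-SVP in the gas phase. Every other level here is a single point on those geometries. How high is the barrier of this step, and how far does the number differ from one level to the next? Unless something else is named, barriers are counted from the reactant at its lowest located minimum and given in electronic energy, in the gas phase, at B3LYP-D3(BJ)/def2-SVP.

What does a change of level do to the barrier? Take first the two levels that change the basis set alone. Set against B3LYP-D3(BJ)/def2-SVP, B3LYP-D3(BJ)/def2-TZVP//B3LYP-D3(BJ)/def2-SVP raises the barrier, counted from the reactant at its lowest located minimum, by 5.6 kcal/mol; both barriers are in electronic energy in the gas phase. Now the other basis set: set against B3LYP-D3(BJ)/def2-SVP, B3LYP-D3(BJ)/6-31G(d)//B3LYP-D3(BJ)/def2-SVP raises the barrier, counted from the reactant at its lowest located minimum, by 2.8 kcal/mol; both barriers are in electronic energy in the gas phase. Stay with that basis set and remove the dispersion term. Set against B3LYP-D3(BJ)/def2-SVP, B3LYP/6-31G(d)//B3LYP-D3(BJ)/def2-SVP raises the barrier, counted from the reactant at its lowest located minimum, by 1.1 kcal/mol; both barriers are in electronic energy in the gas phase. One level remains, with another functional on that basis set. Set against B3LYP-D3(BJ)/def2-SVP, M06-2X/6-31G(d)//B3LYP-D3(BJ)/def2-SVP raises the barrier, counted from the reactant at its lowest located minimum, by 8.4 kcal/mol; both barriers are in electronic energy in the gas phase.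

And the barriers themselves, in the same order? The calculation starts from a 23.0 kcal/mol barrier in electronic energy above the reactant at its lowest located minimum at B3LYP-D3(BJ)/def2-SVP in the gas phase. The first single point gives a 28.6 kcal/mol barrier in electronic energy above the reactant at its lowest located minimum at B3LYP-D3(BJ)/def2-TZVP//B3LYP-D3(BJ)/def2-SVP in the gas phase. Then comes a 25.8 kcal/mol barrier in electronic energy above the reactant at its lowest located minimum at B3LYP-D3(BJ)/6-31G(d)//B3LYP-D3(BJ)/def2-SVP in the gas phase. Next you have a 24.1 kcal/mol barrier in electronic energy above the reactant at its lowest located minimum at B3LYP/6-31G(d)//B3LYP-D3(BJ)/def2-SVP in the gas phase. The series closes with a 31.4 kcal/mol barrier in electronic energy above the reactant at its lowest located minimum at M06-2X/6-31G(d)//B3LYP-D3(BJ)/def2-SVP in the gas phase.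

What about the two ends of the step, the ring with its double bond and the small molecule on one side, the starting molecule on the other? Take the levels in the same order once more. The optimised structures give a reaction energy that comes to 10.1 kcal/mol in electronic energy between the separate, relaxed molecules of the two sides at B3LYP-D3(BJ)/def2-SVP in the gas phase. The first single point gives a reaction energy that comes to 13.7 kcal/mol in electronic energy between the separate, relaxed molecules of the two sides at B3LYP-D3(BJ)/def2-TZVP//B3LYP-D3(BJ)/def2-SVP in the gas phase. Then comes a reaction energy that comes to 12.8 kcal/mol in electronic energy between the separate, relaxed molecules of the two sides at B3LYP-D3(BJ)/6-31G(d)//B3LYP-D3(BJ)/def2-SVP in the gas phase. Next you have a reaction energy that comes to 1.2 kcal/mol in electronic energy between the separate, relaxed molecules of the two sides at B3LYP/6-31G(d)//B3LYP-D3(BJ)/def2-SVP in the gas phase. The series closes with a reaction energy that comes to 11.5 kcal/mol in electronic energy between the separate, relaxed molecules of the two sides at M06-2X/6-31G(d)//B3LYP-D3(BJ)/def2-SVP in the gas phase.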